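`C[N+:5](=[CH2:3])[N-:7]C(=O)c1ccccc1.N#CC[C:6]#[CH:1]>>C[N:5]1[CH2:3][C:6](CC#N)=[CH:1][N:7]1C(=O)c1ccccc1`

`COC(=O)[N-:7][N+:5](C)=[CH2:3].N#CC[C:6]#[CH:1]>>COC(=O)[N:7]1[N:5](C)[CH2:3][C:6](CC#N)=[CH:1]1`

One class holds both reactions shown: taken from left to right as drawn, either one is a 1,3-dipolar cycloaddition of an azomethine imine to an alkyne.

The phenyl member and the methoxy member start from the same alkyne: its end carbon C1 carries a hydrogen, and its inner carbon C6 carries a methylene with a cyano group on it. Each azomethine imine has the same working core. A methylene carbon, C3, is double-bonded to N5, which bears a methyl group and the positive charge; N5 is joined to N7, which bears the negative charge and a carbonyl group. So the left-hand side of each reaction is two separate molecules.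

The right-hand side of each reaction is one molecule built around a ring of five atoms. Two new bonds close that ring: C3-C6 forms and N7-C1 forms. C3-N5, double on the left-hand side, is single on the right-hand side. C6-C1, triple on the left-hand side, is double on the right-hand side. Both formal charges are gone.

The one group that is changed sits on the carbonyl carbon bonded to N7: the phenyl member has a phenyl ring there, and the methoxy member has a methoxy group, attached through its oxygen. That carbonyl carbon stands next to N7, so the changed group is further off, one atom beyond it. It has this place on both sides; on the right-hand side N7 is a ring atom and the carbonyl carbon is outside the ring.

The same structures, those optimised at B3LYP-D3(BJ)/def2-SVP, are used at both levels; lower means more negative or less positive, and a lower member is named only where the two differ by more than 1.0 kcal/mol; one definition serves both members: right-hand side less left-hand side, taken between the separate, relaxed molecules of the two sides; neither the kind of energy nor the medium changes: each number is an electronic reaction energy in the gas phase.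

At M06-2X/def2-TZVP the reaction energy of the phenyl member is -59.8 kcal/mol and that of the methoxy member -66.4 kcal/mol; the methoxy member's reaction energy is the lower of the two, by 6.6 kcal/mol.

For the reaction energy at ωB97M-V/def2-TZVP the calculation returns -63.0 kcal/mol for the phenyl member and -69.9 kcal/mol for the methoxy member, so that the methoxy member lies 6.9 kcal/mol lower.

The difference, the methoxy member's reaction energy less the phenyl member's, is what a formal exchange would cost or give: the methoxy member's reaction forwards together with the phenyl member's backwards.

On going from M06-2X/def2-TZVP to ωB97M-V/def2-TZVP the reaction energy of the phenyl member shifts by -3.2 kcal/mol, the one of the methoxy member by -3.5 kcal/mol; that takes the difference from -6.6 kcal/mol to -6.9 kcal/mol: a change of 0.3 kcal/mol.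

In this class, where 263 pairs of 257 reactions are counted, signs aside, the median is 3.2 kcal/mol for a reaction energy's shift and 0.3 kcal/mol for a difference's change, and 0.6 kcal/mol bounds the change in eight pairs out of ten; a lower member can be named at M06-2X/def2-TZVP in 212 pairs: at ωB97M-V/def2-TZVP the same member is lower in 202, the other in none, and the call is too close in 10; this pair was itself counted for the class.

For a pair of the class that was not counted, the difference at M06-2X/def2-TZVP serves as the estimate at ωB97M-V/def2-TZVP, to within 0.6 kcal/mol eight times out of ten; in 202 of the 212 ranked pairs the lower member stays the same; a difference changes by 0.3 kcal/mol in the median, a reaction energy on its own shifts by 3.2 kcal/mol: at least twice as much; the counts compare one setting with the other and give no verdict on either level.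

For this pair the rule is off by 0.3 kcal/mol, a miss within the 0.6 kcal/mol that covers eight pairs in ten; and the methoxy member keeps the lower reaction energy from M06-2X/def2-TZVP to ωB97M-V/def2-TZVP.

How often such an estimate holds was counted on some computed cases of the class; for further cases it may hold less often.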